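`[CH3:9][OH:6].Fc1ccc([C:8](C2CC2)=[O:4])cc1>>[CH2:9]=[O:6].Fc1ccc([C@H:8](C2CC2)[OH:4])cc1`

`[CH3:9][OH:6].c1coc([C:8](C2CC2)=[O:4])c1>>[CH2:9]=[O:6].c1coc([C@H:8](C2CC2)[OH:4])c1`

One class holds both reactions shown: taken from left to right as drawn, either one is an uncatalysed transfer of two hydrogens from an alcohol to a carbonyl group.

A single group separates the two structures: the 4-fluorophenyl member has a 4-fluorophenyl group on C8 where the 2-furyl member has a 2-furyl group. In each member the left-hand side holds two molecules, methanol and a ketone; the carbonyl carbon of the ketone, C8, is double-bonded to O4 and carries a cyclopropyl ring beside the changed group. The right-hand side holds formaldehyde, made up of C9 and O6, and a secondary alcohol, in which C8 is a stereocentre drawn with one configuration. For both members, two bonds are new on the right-hand side, H9-C8 and H6-O4, and two are gone, H9-C9 and O6-H6. C9-O6 rises to a double bond, and C8-O4 drops to a single bond. The changed group stands on C8 on both sides, bonded through one of its ring carbons, and C8 is an atom whose bonds change. In the 4-fluorophenyl member the fluorine stands on the ring position para to that ring carbon; in the 2-furyl member the ring oxygen is bonded directly to it.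

One definition serves both members: right-hand side less left-hand side, taken between the separate, relaxed molecules of the two sides; neither the kind of energy nor the medium changes: each number is an electronic reaction energy in the gas phase; the same structures, those optimised at B3LYP-D3(BJ)/def2-SVP, are used at both levels; reaction energies are ranked with their signs, the more negative being the lower, and not ranked at 1.0 kcal/mol or less apart.

At B3LYP/def2-SVP, 15.3 kcal/mol is computed as the reaction energy of the 4-fluorophenyl member, 17.0 kcal/mol as that of the 2-furyl member: the 4-fluorophenyl member is lower in reaction energy by 1.7 kcal/mol.

Taken at B3LYP-D3(BJ)/def2-SVP, the reaction energy is 14.1 kcal/mol in the 4-fluorophenyl member's case and 15.9 kcal/mol in the 2-furyl member's: a difference of 1.8 kcal/mol, and the 4-fluorophenyl member lies lower.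

The difference, the 2-furyl member's reaction energy less the 4-fluorophenyl member's, is what a formal exchange would cost or give: the 2-furyl member's reaction forwards together with the 4-fluorophenyl member's backwards.

On going from B3LYP/def2-SVP to B3LYP-D3(BJ)/def2-SVP the reaction energy of the 4-fluorophenyl member shifts by -1.2 kcal/mol, the one of the 2-furyl member by -1.1 kcal/mol; that takes the difference from +1.7 kcal/mol to +1.8 kcal/mol: a change of 0.1 kcal/mol.

Within the class (249 counted pairs from 225 reactions), signs aside, the median is 0.6 kcal/mol for a reaction energy's shift and 0.2 kcal/mol for a difference's change, and 0.4 kcal/mol bounds the change in eight pairs out of ten; a lower member can be named at B3LYP/def2-SVP in 162 pairs: at B3LYP-D3(BJ)/def2-SVP the same member is lower in 152, the other in none, and the call is too close in 10; that count includes this pair.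

For a pair of the class that was not counted, the difference at B3LYP-D3(BJ)/def2-SVP can be put equal to the one at B3LYP/def2-SVP, a rule that is off by 0.4 kcal/mol or less eight times out of ten; of the 162 ranked pairs the ranking survives in 152; for a single reaction energy the median shift is 0.6 kcal/mol, two times the difference's 0.2 kcal/mol or more; the accuracy of either level is not what these counts test.

The rule, applied to this pair, misses by 0.1 kcal/mol, within the 0.4 kcal/mol allowed; the 4-fluorophenyl member stays the lower member, at B3LYP/def2-SVP and at B3LYP-D3(BJ)/def2-SVP.

How often such an estimate holds was counted on some computed cases of the class; for further cases it may hold less often.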